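What did the forecaster have in hand, and what was missing? It had the reactant `C[C:4]([CH3:5])=[CH:6]N/[CH:2]=[N:1]/N`, the product `[CH2:5]=[C:4](C)[CH:6]1N[CH:2]1[NH:1]N`, and the bonds that change. It had no energy, no length and no bond order. From the drawings anyone can read the following. H5 leaves the methyl carbon C5 and ends on N1. C2-C6 forms. C4-C6 drops to a single bond, C5-C4 rises to a double bond, and C2-N1 drops to a single bond. C2 and C6 are both joined to the same nitrogen in the reactant, so the new bond closes a three-membered ring holding that nitrogen. The reacting atoms form a ring of six at the saddle point.

How did the forecaster get from there to numbers? The forecaster pictured an ene-type transfer within one molecule. The forecaster reasoned that closing the small ring would cost energy along the way, and that the broken conjugation of the enamine nitrogen with its two neighbouring double bonds would add to the cost. It thought the methyl group a poor giver of hydrogen, and it expected a product lying well above the reactant. The barrier should therefore exceed that of an ordinary ene reaction, in the forecaster's view. The forecaster inferred that a costly product would mean a late transition state. The carbon-carbon contact should then already be short, and the hydrogen was expected to sit past the midpoint of its way to nitrogen.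

What has to be known first is the geometry of the saddle point. The optimised structure has C2-C6 measuring 2.02 Å at the transition state. On that distance, the forecast of 2.05 Å for C2-C6 came out 0.03 Å too long, which counts as a hit. And where is the hydrogen? The same structure shows N1-H5 measuring 1.16 Å and C5-H5 measuring 1.60 Å. The forecast of 1.32 Å for N1-H5 came out 0.16 Å too long.

Lengths alone do not say how far each bond has come, and for that a measure is needed: charges are IAO charges and bond orders are Wiberg bond orders in the IAO basis, at B3LYP-D3(BJ)/def2-SVP. By that measure C2-C6 has covered 38% of the way to its product bond order at the transition state, while N1-H5 has covered 69% of the way to its product bond order. For the bond that breaks, C5-H5 has covered 73% of the way to its product bond order. Which single figure describes the three? On average the three forming and breaking bonds stand at 60% of their change in bond order. As to the place of the saddle point on the path, the blind forecast that the transition state would be late does not hold: the transition state is central.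

What moves in the imaginary mode? The saddle point carries a single imaginary frequency of 749i cm-1, and of the stretching of the three forming and breaking bonds in the imaginary mode, C5-H5 makes up 63%.

The question of height remains, and it needs a convention: what follows is electronic energy at ωB97M-V/def2-TZVP on geometries from B3LYP-D3(BJ)/def2-SVP in the gas phase wherever nothing else is named, with each barrier counted from the minimum at the reactant end of the path. How do the two ends of the path compare? The calculation gives a reaction energy in electronic energy between the minima at the two ends of the path at ωB97M-V/def2-TZVP//B3LYP-D3(BJ)/def2-SVP in the gas phase that comes to 24.9 kcal/mol. The climb to the saddle point comes out as a 52.5 kcal/mol barrier in electronic energy above the minimum at the reactant end of the path at ωB97M-V/def2-TZVP//B3LYP-D3(BJ)/def2-SVP in the gas phase. Set against this, the blind forecast of 45.0 kcal/mol for the barrier in electronic energy above the minimum at the reactant end of the path at ωB97M-V/def2-TZVP//B3LYP-D3(BJ)/def2-SVP in the gas phase came out 7.5 kcal/mol too low.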